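What the forecaster could see: the two structures, the list of changing bonds, the level and the medium. What it could not see: any number from the calculation. Note to self: read the atoms in order before anything else.

The step as drawn: `N/[CH:1]=[CH:2]\[N:7]=[CH:4]/O>>N[CH:1]1[CH:4](O)[N:7]=[CH:2]1`.

Going along the chain, C1 carries the amino group and is double-bonded to C2. C2 is singly bonded to N7, N7 is double-bonded to C4, and C4 carries the hydroxyl group. C1 and C4 are the two ends of this chain. In the product, C4-C1 closes it into a four-membered ring of C1, C2, N7 and C4. C2-C1 drops to a single bond, C2-N7 rises to a double bond, and C4-N7 drops to a single bond. The amino group stays on C1 and the hydroxyl group stays on C4, and both carbons are now ring atoms. That makes one new bond and three bonds that shift their order.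

From these structures the forecaster reasoned that this closure would run uphill and that its barrier would be high. It thought that twisting the open chain would lower the barrier slightly. It judged that the cost of building the ring would outweigh that help. The forecaster argued that the reverse opening would be the favourable direction, and it inferred that the transition state should look more like the ring than the chain. The forecaster concluded that the transition state would be late, with C4-C1 already short.

Three questions to carry into the numbers: how close the two ends get at the saddle point, where on the path that saddle point lies, and how high the climb is.

Now the calculation, beginning with the shape of the path: the path has a single stage. The saddle point on it has a single imaginary frequency of 716i cm-1. How close are the two ends there? The optimised structure has a C4-C1 distance of 2.18 Å at the transition state. The forecast of 2.05 Å for C4-C1 is 0.13 Å shorter than the calculated value and counts as a hit. The closed ring has a C4-C1 distance of 1.56 Å at the product end of the path.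

Next, the electronic side of the saddle point. By bond order is meant the Wiberg bond order in the IAO basis, by charge the IAO charge, at B3LYP-D3(BJ)/def2-SVP. For C1 the pair to compare is C1 with a charge of -0.02 e at the reactant end of the path and C1 with a charge of -0.13 e at the transition state. For C4 I note C4 with a charge of 0.18 e at the reactant end of the path and C4 with a charge of 0.21 e at the transition state.

Back to the ring bond: the calculation has a C4-C1 bond order of 0.47, and C4-C1 has covered 44% of the way to its product bond order. The bonds of the old chain stand at a C2-C1 bond order of 1.27, a C2-N7 bond order of 1.59 and a C4-N7 bond order of 1.27. Where on the path, then, does the saddle point lie? The blind forecast that the transition state would be late does not hold: the saddle point is central.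

That leaves the energies. What follows is electronic energy at ωB97M-V/def2-TZVP on geometries from B3LYP-D3(BJ)/def2-SVP in the gas phase wherever nothing else is named, with each barrier counted from the minimum at the reactant end of the path. Closed ring against open chain gives a reaction energy in electronic energy between the minima at the two ends of the path at ωB97M-V/def2-TZVP//B3LYP-D3(BJ)/def2-SVP in the gas phase that comes to 19.0 kcal/mol. The climb from the open chain to the saddle point comes out as a barrier of 69.9 kcal/mol in electronic energy above the minimum at the reactant end of the path at ωB97M-V/def2-TZVP//B3LYP-D3(BJ)/def2-SVP in the gas phase. The blind forecast of 36.0 kcal/mol for the barrier in electronic energy above the minimum at the reactant end of the path at ωB97M-V/def2-TZVP//B3LYP-D3(BJ)/def2-SVP in the gas phase lies 33.9 kcal/mol under the calculated value.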